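Where on its path does the saddle point of this rearrangement lie, and does the step stand with its class?

Start at the reactant end of the path, with every bond still as drawn in the reactant. The step, with its reacting atoms labelled, is `CS[C:7]([O:9][CH2:3][C:8]([Si](C)(C)C)=[CH2:2])=[S:5]>>CS[C:7](=[O:9])[S:5][CH2:2][C:8]([Si](C)(C)C)=[CH2:3]`. As drawn, from left to right, this step is a concerted [3,3] rearrangement of an O-allylic thiono compound to the S-allylic thiolo compound.

Take the reactant atom by atom. C7 holds three neighbours: S5 through a double bond, O9 through a single bond, and the sulfur of a methylthio group through a single bond. O9 is joined to the methylene carbon C3, C3 to C8, and C8 through a double bond to the terminal methylene carbon C2. C8 also bears a trimethylsilyl group. That group stands on the middle carbon of the three-carbon chain C3, C8, C2, next to both carbons where a bond is made or lost. C3 and C2 themselves carry two hydrogens each and nothing else. The methylthio group stands on C7, the carbon joined to both S5 and O9.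

Now go to the product end and compare the two drawings. One bond forms: S5-C2 is the new bond, between the sulfur of the former double bond and the terminal methylene carbon of the chain. One bond breaks: O9-C3 is lost, and the oxygen parts from the chain. The remaining bonds of the reacting atoms change as well. C7-O9 rises to a double bond, and S5-C7 drops to a single bond. In the chain, C3-C8 rises to a double bond, and C8-C2 drops to a single bond.

In the product, C7 bears O9 through a double bond and two sulfur atoms through single bonds: S5 and the methylthio sulfur. S5 is joined to C2, C2 to C8, and C3 is the new terminal methylene carbon. The trimethylsilyl group stays on C8 and the methylthio group stays on C7. At the saddle point, the reacting atoms S5, C7, O9, C3, C8 and C2 form a ring of six atoms, and that ring is a boat.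

How far a bond has come means the share that it has made of its change in Wiberg bond order between the path's two ends; energies are electronic, at B3LYP-D3(BJ)/def2-SVP, in the gas phase, counted from the minimum at the reactant end of the path. This step's barrier is 24.8 kcal/mol and its reaction energy -8.9 kcal/mol. The saddle point in numbers: S5-C2 2.59 Å (bond order 0.30) and O9-C3 1.92 Å (bond order 0.41).

43%: so far, on the mean, the two forming and breaking bonds have come at the saddle point; over 205 steps of the class, computed alike, the median is 42%, and the middle eight tenths run from 40% to 44%: this step lies at the upper edge of that span, within a point of its end. Halved at the median of their reaction energies, -11.7 kcal/mol, these steps show a median of 41% at the saddle points of the more downhill half and of 43% in the other half: 2 points apart, the more downhill half the less far along, but step by step the tie is weak (a correlation of +0.47 between reaction energy and progress; under +0.50): in this class the two halves do not part clearly; this step is of the less downhill half. Three classes, computed alike and ordered by their median reaction energies, each with that median and, behind it, the median of how far the bonds have come at its saddle points: 69 steps of the kind a 1,3-dipolar cycloaddition of a nitrile oxide to a nitrile: -52.6 kcal/mol, 21%; this step's own class, 205 steps: -11.7 kcal/mol, 42%; 78 steps of the kind a selenoxide syn elimination: -6.5 kcal/mol, 46%. Over the steps of this step's class the bond in S5-C2's place is the further along at the saddle point in 0 of every 100, the one in O9-C3's place in 77; in 23 the two are level or no call can be made; in this step O9-C3 is the further along. Eight of ten or more of the steps of this step's class keep within 2 points of its median; allow for as much on a next step of the class.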